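`N[N:7]=[CH2:6].C[NH:5][N:3]=[C:8]=O`

Two bonds have to be made and one has to be broken in this step: C6-H5 forms, N7-C8 forms, and N5-H5 breaks. The partners are `N[N:7]=[CH2:6]` and `C[NH:5][N:3]=[C:8]=O`, and they end as the single product `C/[N:5]=[N:3]/[C:8](=O)[N:7](N)[CH3:6]`. Read from the drawn structures, the hydrogen H5 leaves the methyl-bearing nitrogen N5 and arrives at the methylene carbon C6, while N7 attaches to the carbonyl carbon C8. Around these events the multiple bonds are redrawn. C6-N7 drops to a single bond, C8-N3 drops to a single bond, and N3-N5 rises to a double bond. At the saddle point the reacting atoms form a ring of six atoms: H5, N5, N3, C8, N7 and C6.

The saddle point and the minima on both sides of it were optimised at B3LYP-D3(BJ)/def2-SVP; every other level discussed below is a single point on those structures. Two questions are then open. How high is the barrier at the level that produced the geometries? And by how much does that number differ when other levels are applied to the same structures?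

A convention is needed beforehand: energies are given in electronic energy at B3LYP-D3(BJ)/def2-SVP in the gas phase, unless something else is named, and a barrier is counted from the separated molecules. For the geometry's own level the calculation gives a 29.1 kcal/mol barrier in electronic energy above the separated molecules at B3LYP-D3(BJ)/def2-SVP in the gas phase. What belongs to the dispersion term can be isolated, and at B3LYP-D3(BJ)/def2-SVP, in electronic energy, the D3(BJ) dispersion term lowers the barrier, counted from the separated molecules, by 5.5 kcal/mol. The same treatment with that term left out corresponds to a 34.6 kcal/mol barrier in electronic energy above the separated molecules at B3LYP/def2-SVP//B3LYP-D3(BJ)/def2-SVP in the gas phase. The remaining level differs in both its density functional and its basis set, and the computed result there is a 43.2 kcal/mol barrier in electronic energy above the separated molecules at ωB97M-V/def2-TZVP//B3LYP-D3(BJ)/def2-SVP in the gas phase. Set against the geometry's own level, in electronic energy in the gas phase, the change from B3LYP-D3(BJ)/def2-SVP to ωB97M-V/def2-TZVP//B3LYP-D3(BJ)/def2-SVP raises the barrier, counted from the separated molecules, by 14.1 kcal/mol.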